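Let us look at what is drawn on the board: `c1c(Cl)ccc(c1)NCc1nc2c(c3c(CCCCCC3)s2)[c:4]([nH:2]1)=[O:8].C[OH:6]>>[c:4]1([n:2]c(nc2c1c1CCCCCCc1s2)CNc1ccc(Cl)cc1)[OH:8].C[OH:6]`. On the left the substrate carries H2 on N2, and N2 is joined directly to C4, which bears O8 as a carbonyl oxygen. The methanol brings H6 on O6. On the right the former H6 sits on O8, the former H2 sits on O6, and N2 bears no hydrogen. Reading across, we see that O8-H6 and H2-O6 form, N2-H2 and H6-O6 break, and O8-C4 turns into a single bond.

The drawing shows a proton shift from a nitrogen to the oxygen of the carbonyl group beside it, with methanol carrying the proton.

Before we touch any numbers, let us hear the blind forecast. The forecaster had the drawings, the changing bonds, the method and the questions, and no number. The forecaster pictured methanol bridging N2 and O8 in a single transition state. It expected O6 to accept H2 and to give H6 to O8 in that one transition state. It reasoned that this relay should cost less than an unassisted shift. It expected the basicity of methanol and the help of the heteroaromatic ring to keep the barrier near the bottom of the range it assumed for relayed shifts. The forecaster expected both protons to be in flight at the saddle point. The forecaster judged O8 a good acceptor, so it expected a clear stretch in H6-O6. It reasoned that bonds from nitrogen to a shared proton should run somewhat longer at a comparable stage, and it expected N2-H2 to be stretched somewhat beyond H6-O6.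

Now we can turn to the calculation. The neural network potential OrbMol v2 gave the energies and coordinates. The potential imitates ωB97M-V/def2-TZVPD. Each electronic energy carries a correction from a small network trained on related steps at the potential's target DFT level. For all that follows, energies are gas-phase electronic energy, measured from the complex of the two partners.

For the step as a whole we have a reaction energy that comes to 3.2 kcal/mol between the path's two minima, with the products together as one complex. How high is the saddle point? Here the calculation yields an activation barrier of 15.4 kcal/mol. The blind forecast of 15.5 kcal/mol for the barrier was 0.1 kcal/mol too high. The barrier starts from one conformer and arrangement of the partners, and a lower one is not ruled out.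

Let us take the bonds that form. In the products we find O8-H6 at 0.99 Å in the path's last minimum and an H2-O6 distance of 0.98 Å at the product end of the path. O8-H6 in the transition structure, 1.23 Å, and H2-O6, 1.21 Å, are about the same. To put a figure on the bonding, we need one convention: the bond orders are of Wiberg's kind, by GFN2-xTB. The saddle point gives these two contacts a bond order of 0.39 for O8-H6 in the transition structure and a bond order of 0.46 for H2-O6. At the carbonyl group we read a bond order of 1.36 for O8-C4.

That leaves the bonds that break, and we take the nitrogen side now. Here the saddle point has a bond order of 0.42 for N2-H2. In the reactants we read an N2-H2 distance of 1.02 Å at the start of the path, and the saddle point shows N2-H2 measuring 1.29 Å in the transition structure. The forecast of 1.28 Å for N2-H2 turned out 0.01 Å too short.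

On the methanol side, the saddle point has a bond order of 0.44 for H6-O6. The reactants give H6-O6 of length 0.98 Å at the path's start, and the saddle point shows H6-O6 at 1.20 Å in the transition state. The forecast of 1.20 Å for H6-O6 came out right to the printed digit. The electronic energies contain no zero-point energy, and a hydrogen moves in this step.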